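The bonds to be made in `CO/[CH:7]=[CH:6]\[CH:9]=[CH2:4].C[C:3]#[C:2]C#N>>CO[C@H:7]1[CH:6]=[CH:9][CH2:4][C:3](C)=[C:2]1C#N` are C4-C3 and C7-C2, and no atom is drawn as leaving.

The step drawn here, read from left to right, is a Diels-Alder reaction with an alkyne as the dienophile.

What are the two molecules? One is a diene, a chain of four carbons running C7, C6, C9, C4, with double bonds at C7-C6 and C4-C9 and a single bond at C9-C6. C7 carries a methoxy group and one hydrogen, and C4 is a methylene end. Across C7-C6, the methoxy group and C9 stand cis as drawn. The other is a nitrile: C3 and C2 share a triple bond, with a methyl group on C3 and the cyano group on C2.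

What becomes of the multiple bonds? C6-C7 and C4-C9 each drop to a single bond. C9-C6 rises to a double bond. C3-C2 drops to a double bond.

What is new in the product? A ring of six carbons now stands. C7 is a stereocentre, drawn in one configuration, and bears the methoxy group and a hydrogen. C4 is a ring methylene.

Gas phase, electronic energies, barriers from the separated molecules; the geometries come from B3LYP-D3(BJ)/def2-SVP. This step's barrier reads 22.5 kcal/mol at M06-2X/def2-TZVP and 22.9 kcal/mol at ωB97M-V/def2-TZVP, a move by +0.4 kcal/mol. That move has a median of +0.2 kcal/mol in its class (377 steps computed alike) and runs from -0.3 kcal/mol to +0.7 kcal/mol in eight of ten: this step lies inside that span. At +0.2 kcal/mol the class's median move adds little, so the allowance matters most; the class's median added to the barrier at M06-2X/def2-TZVP estimates the barrier at ωB97M-V/def2-TZVP for a next step computed alike, 0.5 kcal/mol being the allowance: it held in eight of ten or more of these steps. Left as they are, this step's two barriers are 0.4 kcal/mol apart; the class's median added gives a sum of 22.7 kcal/mol, 0.2 kcal/mol away: within the allowance. This step belongs to the 377 steps counted.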